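How far along its path does the saddle point of this step lie, and how does that compare with other steps of its kind?

Let us begin with what the drawing itself offers, and look at what sits on the reacting atoms in `COC(=O)[C:8](C#N)=[N+:6]=[N-:7].OC[C:1]#[CH:9]>>COC(=O)[C@:8]1(C#N)[N:6]=[N:7][C:1](CO)=[CH:9]1`. The left-hand molecule, `COC(=O)[C:8](C#N)=[N+:6]=[N-:7]`, has one carbon, C8, that carries a methyl ester group, a cyano group and a chain of two nitrogens. C8 is double-bonded to N6, and N6 is double-bonded to N7. N6 has a formal plus charge, and the terminal N7 has a formal minus charge. The partner, `[CH:9]#[C:1]CO`, is a small alkyne whose triple bond runs between C1 and C9. C9 is the terminal carbon and bears one hydrogen. C1 bears a hydroxymethyl group, with its hydroxyl group on the carbon attached to C1.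

As drawn, from left to right, this step is a 1,3-dipolar cycloaddition of a diazo compound to an alkyne.

Now let us go through the step atom by atom. Two bonds form. C8-C9 joins the carbon with the ester and cyano groups to the alkyne carbon with the hydrogen. N7-C1 joins the terminal nitrogen to the alkyne carbon with the hydroxymethyl group. No bond breaks outright. C8-N6 drops to a single bond, and C9-C1 drops to a double bond. N6-N7 is drawn double on both sides, and the formal charges on N6 and N7 are absent from the product, `COC(=O)[C@@]1(C#N)C=C(CO)N=N1`.

That product holds a ring of five atoms, which runs C8, N6, N7, C1, C9 and closes back on C8. C8 now has four single bonds: to N6, to C9, to the ester carbon and to the cyano carbon. It is a stereocentre as drawn. The ester and cyano groups therefore share one ring carbon, which stands next to both N6 and C9. C1 keeps its hydroxymethyl group and C9 keeps its hydrogen.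

At the saddle point, the reacting atoms C8, N6, N7, C1 and C9 form a ring of five atoms. How far have C8-C9 and N7-C1 come at that point?

At B3LYP-D3(BJ)/def2-SVP in the gas phase: electronic energies, counted from the complex of the two partners; a bond's progress is the share made of its change in Wiberg bond order between the path's two ends. The barrier comes to 28.3 kcal/mol, the reaction energy to -28.1 kcal/mol. The saddle point has C8-C9 at 2.22 Å (bond order 0.30) and N7-C1 at 2.18 Å (bond order 0.31). On the mean the two forming bonds have come 30% of their way at the saddle point; the 233 steps of its class computed alike show a median of 27%, eight of ten between 23% and 30%: this step lies at the upper edge of that span, within a point of its end. Of these steps the half with a reaction energy of -44.0 kcal/mol or under has its saddle points at a median of 25%, the other half at 28%: in this class the bonds have come less far at the saddle points of the more downhill steps; this step is of the less downhill half. Three classes computed alike, in the order of their median reaction energies, each with that median and with the median of how far the bonds have come at its saddle points: this step's class, 233 steps: -44.0 kcal/mol, 27%; a loss of carbon dioxide from a beta-lactone ([2+2] cycloreversion to an alkene), 142 steps: -14.7 kcal/mol, 59%; a loss of dihydrogen from a five-membered ring (a 1,4-elimination across the ring), 128 steps: +10.1 kcal/mol, 47%. On a next step of this step's class allow for 4 points to either side of the class's median: eight of ten or more of its steps lie within that; less far the more downhill that next step is. For steps of this kind the more reliable ωB97M-V/def2-TZVP puts the reaction energy about 5 kcal/mol lower than B3LYP-D3(BJ)/def2-SVP does, which would make it about -33 kcal/mol for this step. At ωB97M-V/def2-TZVP the median reaction energy for this step's class would be about -49 kcal/mol in place of -44.0 kcal/mol.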